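Start with the reaction as drawn, `Clc1ccc([C:4]2=[CH:8][C@@H:9]([B:1]3OCCO3)[CH:5]=[CH:2]2)cc1>>Clc1ccc([C:4]2=[CH:2][C@H:5]([B:1]3OCCO3)[CH:9]=[CH:8]2)cc1`, and with what sits on and next to its reacting atoms. Boron B1 carries two oxygens, and a two-carbon chain ties those oxygens together. That gives a five-membered dioxaborolane ring. The third bond of B1 goes to C9, a ring carbon that also bears one hydrogen. C9 has C8 and C5 as its neighbours, and each of these bears one hydrogen and stands in a double bond: C8 to C4, C5 to C2. C2 bears a hydrogen as well, whereas C4 carries the para-chlorophenyl group. The step drawn here, read from left to right, is a [1,5]-sigmatropic shift of a boryl group around a cyclopentadiene ring. The two sides of this step are mirror images of one molecule, which a drawing without stereo marks does not show: the step is degenerate. Which bonds change, then? B1-C9 breaks and B1-C5 forms, and you can read from the ring that C9 and C5 are directly bonded to each other. What becomes of the double bonds? C4-C8 drops to a single bond and C5-C2 drops to a single bond. C2-C4 rises to a double bond and C9-C8 rises to a double bond. And what is new at the reacting atoms in the product? C5 now bears the boron beside its hydrogen as the saturated ring carbon, and C9 bears a hydrogen alone. Counted from the reactant at its lowest located minimum: electronic energies, gas phase, geometries from B3LYP-D3(BJ)/def2-SVP throughout. From B3LYP-D3(BJ)/def2-SVP to ωB97M-V/def2-TZVP this step's barrier goes from 13.5 kcal/mol to 13.4 kcal/mol: by -0.1 kcal/mol. The moves of 92 steps computed alike in its class have the median -0.7 kcal/mol; eight of ten are found in the span from -2.2 kcal/mol to +0.2 kcal/mol: this step lies inside that span. The allowance is larger than the size of the class's median move, -0.7 kcal/mol, and carries more weight; the barrier at ωB97M-V/def2-TZVP of a next step computed alike is estimated by its barrier at B3LYP-D3(BJ)/def2-SVP with the class's median added, give or take 1.5 kcal/mol: eight of ten or more of the counted steps lay inside. By themselves this step's two barriers differ by 0.1 kcal/mol; the sum comes to 12.8 kcal/mol with the median, 0.6 kcal/mol away: within the allowance; on this step the median added makes the miss larger, not smaller. The 92 steps counted do not include this step.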